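Look at the groups around the sulfur in this reaction: `C/[C:9]([CH3:4])=[S+:1]/[C-:6](C#N)C#N>>C[C:9](=[CH2:4])[S:1][CH:6](C#N)C#N`. On the left, S1 carries a formal positive charge and stands between two carbons. C9 is double-bonded to S1 and bears two methyl groups, and C4 is one of them. C6 carries the formal negative charge and bears two cyano groups. Now compare the right side with the left. H4 sits on C4 on the left and on C6 on the right. The H4-C6 bond forms. The H4-C4 bond breaks. C4-C9 rises to a double bond. C9-S1 drops to a single bond.

As drawn, from left to right, this step is a 1,4-shift of a hydrogen in a thiocarbonyl ylide, from an alkyl group on one ylide carbon to the other ylide carbon, giving a vinyl sulfide.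

What would you guess from these structures alone? The forecaster reasoned that the positive charge at C9 should make the hydrogens on C4 acidic. It reasoned that the two cyano groups should make C6 a weak base and slow the step. The forecaster thought that a bent carbon-hydrogen-carbon path should add some cost. It concluded that the barrier should fall between that of a jump from strong acid to strong base and that of a tighter shift. For the reaction energy, you would expect a charge-separated reactant to release energy on becoming a neutral product. The forecaster judged that the new carbon-carbon double bond and the covalent carbon-sulfur single bond should favour that product.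

So what does the calculation say? The level is ωB97M-V/def2-TZVP//B3LYP-D3(BJ)/def2-SVP in the gas phase and the energies are given in electronic energy, unless something else is named; a barrier is counted from the reactant at its lowest located minimum. How high is the climb? Here it comes out as a barrier of 22.4 kcal/mol in electronic energy above the reactant at its lowest located minimum at ωB97M-V/def2-TZVP//B3LYP-D3(BJ)/def2-SVP in the gas phase. The blind forecast of 22.0 kcal/mol for the barrier in electronic energy above the reactant at its lowest located minimum at ωB97M-V/def2-TZVP//B3LYP-D3(BJ)/def2-SVP in the gas phase came out 0.4 kcal/mol too low, which counts as a hit.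

Now walk up the ladder of energies with me. The first rung is a barrier of 19.4 kcal/mol in electronic energy with zero-point energy above the reactant at its lowest located minimum at ωB97M-V/def2-TZVP//B3LYP-D3(BJ)/def2-SVP in the gas phase. Enthalpy is the next rung, with a barrier of 19.0 kcal/mol in enthalpy above the reactant at its lowest located minimum at ωB97M-V/def2-TZVP//B3LYP-D3(BJ)/def2-SVP in the gas phase. Then comes the activation quantity that enters the rate, the height of the saddle point above the reactant with all thermal motion counted. Here you read a barrier of 19.9 kcal/mol in free energy (harmonic, 1 atm) above the reactant at its lowest located minimum at ωB97M-V/def2-TZVP//B3LYP-D3(BJ)/def2-SVP in the gas phase. Change the standard state and you have a barrier of 19.9 kcal/mol in free energy (harmonic, 1 M) above the reactant at its lowest located minimum at ωB97M-V/def2-TZVP//B3LYP-D3(BJ)/def2-SVP in the gas phase. Turn to the treatment of the low modes and you meet a barrier of 19.7 kcal/mol in free energy (low modes after Grimme, 1 atm) above the reactant at its lowest located minimum at ωB97M-V/def2-TZVP//B3LYP-D3(BJ)/def2-SVP in the gas phase. The last rung is a barrier of 19.7 kcal/mol in free energy (low modes after Grimme, 1 M) above the reactant at its lowest located minimum at ωB97M-V/def2-TZVP//B3LYP-D3(BJ)/def2-SVP in the gas phase.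

What happens if you keep the geometries and swap the method? The barrier in electronic energy above the reactant at its lowest located minimum in the gas phase, always with the saddle point and the minima on both sides as optimised at B3LYP-D3(BJ)/def2-SVP, comes to 22.0 kcal/mol at B3LYP-D3(BJ)/def2-SVP, 23.2 kcal/mol at B3LYP/6-31G(d), 21.3 kcal/mol at M06-2X/6-311+G(d,p), 21.6 kcal/mol at M06-2X/6-31G(d) and 22.4 kcal/mol at ωB97M-V/def2-TZVP. Take these one at a time. Going from B3LYP-D3(BJ)/def2-SVP to B3LYP/6-31G(d)//B3LYP-D3(BJ)/def2-SVP, in electronic energy in the gas phase, raises the barrier, counted from the reactant at its lowest located minimum, by 1.2 kcal/mol. Of the remaining two, going from B3LYP-D3(BJ)/def2-SVP to M06-2X/6-311+G(d,p)//B3LYP-D3(BJ)/def2-SVP, in electronic energy in the gas phase, moves the barrier, counted from the reactant at its lowest located minimum, by 0.7 kcal/mol, which counts as about the same. Then going from B3LYP-D3(BJ)/def2-SVP to M06-2X/6-31G(d)//B3LYP-D3(BJ)/def2-SVP, in electronic energy in the gas phase, moves the barrier, counted from the reactant at its lowest located minimum, by 0.4 kcal/mol, which counts as about the same.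

And a solvent? Going from the gas phase to a conductor-like polarizable continuum model of toluene at B3LYP-D3(BJ)/def2-SVP, in electronic energy, raises the barrier, counted from the reactant at its lowest located minimum, by 1.2 kcal/mol. The second model of that solvent gives this: going from the gas phase to the SMD (solvation model based on density) continuum model of toluene at B3LYP-D3(BJ)/def2-SVP, in electronic energy, raises the barrier, counted from the reactant at its lowest located minimum, by 1.4 kcal/mol. Now the other solvent. Going from the gas phase to a conductor-like polarizable continuum model of acetonitrile at B3LYP-D3(BJ)/def2-SVP, in electronic energy, raises the barrier, counted from the reactant at its lowest located minimum, by 2.6 kcal/mol. Likewise, going from the gas phase to the SMD (solvation model based on density) continuum model of acetonitrile at B3LYP-D3(BJ)/def2-SVP, in electronic energy, raises the barrier, counted from the reactant at its lowest located minimum, by 2.7 kcal/mol.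

Where does the step lead? The step shows a reaction energy of -10.8 kcal/mol in electronic energy between the minima at the two ends of the path at B3LYP-D3(BJ)/def2-SVP in the gas phase. It has a reaction energy of -15.5 kcal/mol in electronic energy between the minima at the two ends of the path at ωB97M-V/def2-TZVP//B3LYP-D3(BJ)/def2-SVP in the gas phase. The calculation gives a reaction energy of -16.3 kcal/mol in electronic energy between the separate, relaxed molecules of the two sides at ωB97M-V/def2-TZVP//B3LYP-D3(BJ)/def2-SVP in the gas phase. On the energy of the whole step, the blind forecast of -29.0 kcal/mol for the reaction energy in electronic energy between the separate, relaxed molecules of the two sides at ωB97M-V/def2-TZVP//B3LYP-D3(BJ)/def2-SVP in the gas phase came out 12.7 kcal/mol too low.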